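The question is how high the barrier of the step `O=[S@@:9](c1ccoc1)[O:5][CH2:1][C:8](Cl)=[CH2:6]>>O=[S:9](c1ccoc1)([CH2:6][C:8](Cl)=[CH2:1])=[O:5]` comes out at each of several levels of theory, and what reaction energy each level gives.

C6-S9 forms and C1-O5 breaks. In the reactant, S9 carries the furan ring, one doubly bonded oxygen and O5, and O5 links it to the methylene carbon C1. C1 is joined to C8, which bears the chlorine, and C8 is double-bonded to the terminal methylene carbon C6. In the product, S9 holds C6 and two doubly bonded oxygens, one of them O5. So O5-S9 rises to a double bond, C8-C1 rises to a double bond and C6-C8 drops to a single bond. As drawn, from left to right, this step is a [2,3] rearrangement of an allyl sulfinate to an allyl sulfone. At the saddle point the reacting atoms S9, O5, C1, C8 and C6 form a ring of five atoms.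

The saddle point and the minima on both sides were optimised at B3LYP-D3(BJ)/def2-SVP, and every other level is a single point on those structures. What barrier does each level give there? Throughout, the level is B3LYP-D3(BJ)/def2-SVP in the gas phase, the energies are given in electronic energy and a barrier is counted from the reactant at its lowest located minimum, unless something else is named.

The level of the geometry itself yields a barrier that comes to 40.1 kcal/mol in electronic energy above the reactant at its lowest located minimum at B3LYP-D3(BJ)/def2-SVP in the gas phase. The first single point brings a barrier that comes to 33.3 kcal/mol in electronic energy above the reactant at its lowest located minimum at B3LYP-D3(BJ)/def2-TZVP//B3LYP-D3(BJ)/def2-SVP in the gas phase. Next comes a barrier that comes to 42.7 kcal/mol in electronic energy above the reactant at its lowest located minimum at M06-2X/def2-TZVP//B3LYP-D3(BJ)/def2-SVP in the gas phase. The calculation also arrives at a barrier that comes to 41.1 kcal/mol in electronic energy above the reactant at its lowest located minimum at ωB97M-V/def2-TZVP//B3LYP-D3(BJ)/def2-SVP in the gas phase. The last of the five levels gives a barrier that comes to 39.9 kcal/mol in electronic energy above the reactant at its lowest located minimum at ωB97X-D/def2-TZVP//B3LYP-D3(BJ)/def2-SVP in the gas phase.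

Now the reaction energies, with the levels in the same order. The level of the geometry has a reaction energy of 3.4 kcal/mol in electronic energy between the reactant and the product, each at its lowest located minimum at B3LYP-D3(BJ)/def2-SVP in the gas phase. The first single point brings a reaction energy of -10.5 kcal/mol in electronic energy between the reactant and the product, each at its lowest located minimum at B3LYP-D3(BJ)/def2-TZVP//B3LYP-D3(BJ)/def2-SVP in the gas phase. Next stands a reaction energy of -7.8 kcal/mol in electronic energy between the reactant and the product, each at its lowest located minimum at M06-2X/def2-TZVP//B3LYP-D3(BJ)/def2-SVP in the gas phase. The calculation also arrives at a reaction energy of -10.2 kcal/mol in electronic energy between the reactant and the product, each at its lowest located minimum at ωB97M-V/def2-TZVP//B3LYP-D3(BJ)/def2-SVP in the gas phase. The last level gives a reaction energy of -12.0 kcal/mol in electronic energy between the reactant and the product, each at its lowest located minimum at ωB97X-D/def2-TZVP//B3LYP-D3(BJ)/def2-SVP in the gas phase.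

How far does each barrier lie from the value at the level of the geometry? To begin with, set against B3LYP-D3(BJ)/def2-SVP, B3LYP-D3(BJ)/def2-TZVP//B3LYP-D3(BJ)/def2-SVP lowers the barrier, counted from the reactant at its lowest located minimum, by 6.8 kcal/mol; both barriers are in electronic energy in the gas phase. Next, set against B3LYP-D3(BJ)/def2-SVP, M06-2X/def2-TZVP//B3LYP-D3(BJ)/def2-SVP raises the barrier, counted from the reactant at its lowest located minimum, by 2.6 kcal/mol; both barriers are in electronic energy in the gas phase. Finally, set against B3LYP-D3(BJ)/def2-SVP, ωB97X-D/def2-TZVP//B3LYP-D3(BJ)/def2-SVP moves the barrier, counted from the reactant at its lowest located minimum, by 0.2 kcal/mol: the two values count as about the same; both barriers are in electronic energy in the gas phase.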